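`CC[N+:9](=[CH2:1])[O-:7].C/[CH:8]=[N:6]/C`

An ethyl group sits on N9 of the nitrone, next to its methylene end C1 and its oxygen O7; on the imine, C8 carries a methyl group and one hydrogen, and N6 carries a methyl group: `CC[N+:9](=[CH2:1])[O-:7].C/[CH:8]=[N:6]/C>>CC[N:9]1[CH2:1][C@@H:8](C)[N:6](C)[O:7]1`. As drawn, from left to right, this step is a 1,3-dipolar cycloaddition of a nitrone to an imine. This way round is one of two ways in which these two partners could add; calculation alone does not settle which way such partners take in an experiment. In the nitrone `[CH2:1]=[N+:9]([O-:7])CC`, N9 bears a formal positive charge and is double-bonded to C1, while O7 bears a formal negative charge. In the imine `C/[CH:8]=[N:6]/C`, C8 is double-bonded to N6. C1-C8 forms, joining the two carbons. O7-N6 forms, joining the oxygen to the imine nitrogen. C1-N9 drops to a single bond, and C8-N6 drops to a single bond. The product `CC[N:9]1[CH2:1][C@@H:8](C)[N:6](C)[O:7]1` is a ring running N9, C1, C8, N6, O7 and back to N9, with O7 between the two nitrogens. C8 is a stereocentre there. No structure was relaxed in a solvent model: each such model acts on the gas-phase geometries as they are; each barrier stands above the separated molecules; the level is B3LYP-D3(BJ)/def2-SVP throughout, and the kind of energy is electronic. This step's numbers are for its exo transition state. For this step the calculation gives a barrier of 22.8 kcal/mol in a conductor-like polarizable continuum model of acetonitrile and of 21.8 kcal/mol in the SMD (solvation model based on density) continuum model of acetonitrile; that makes a shift of -1.0 kcal/mol. Taking the 65 counted steps of the class together, eight of ten shifts lie from -1.7 kcal/mol to -0.6 kcal/mol, around a median of -1.1 kcal/mol; this step is not one of the counted; it lies within that span; this step carries the note above, and most steps with such a note were left out of such counts. When a further step of the class is taken up, the barrier in the SMD model of acetonitrile is estimated as the one in the conductor-like model of acetonitrile less 1.1 kcal/mol; the margin on that is 0.6 kcal/mol, the span's greatest distance from the median; the margin tells how well the one model's barrier can stand in for the other's, nothing on either model's accuracy; the margin of this class is larger than half of its median shift (0.6 kcal/mol against 1.1 kcal/mol): in eight of ten counted steps the barrier shifts the same way, by -1.7 kcal/mol at one end and -0.6 kcal/mol at the other. For the step at hand, 22.8 kcal/mol less 1.1 kcal/mol gives 21.7 kcal/mol, beside 21.8 kcal/mol computed in the SMD model of acetonitrile, so that 0.1 kcal/mol lies between the two, inside the margin; without the 1.1 kcal/mol of the rule the gap is 1.0 kcal/mol.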